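`C1C[N+:2]([O-:5])=[CH:8]C1.CN(C)C(=O)[C:9]#[N:7]`

The ring in which the bonds change has five atoms, O5, N2, C8, N7 and C9, and it is assembled in `C1C[N+:2]([O-:5])=[CH:8]C1.CN(C)C(=O)[C:9]#[N:7]>>CN(C)C(=O)[C:9]1=[N:7][C@@H:8]2CCC[N:2]2[O:5]1`. As drawn, from left to right, this step is a 1,3-dipolar cycloaddition of a nitrone to a cyano group. On the left stand two separate molecules. The nitrone `[O-:5][N+:2]1=[CH:8]CCC1` is a five-membered ring of N2 and four carbon atoms; in that ring C8-N2 is drawn as a double bond, N2 carries the formal positive charge and its oxygen, O5, the formal negative one. The partner `CN(C)C(=O)[C:9]#[N:7]` holds the cyano group, with N7 triply bonded to C9, and C9 bears the dimethylamide group, whose carbonyl carbon and amide nitrogen lie outside the reacting atoms. On the right stands a single molecule, `CN(C)C(=O)[C:9]1=[N:7][C@@H:8]2CCC[N:2]2[O:5]1`, a fused bicycle in which two five-membered rings share C8-N2. Two bonds form: C8-N7 joins the nitrone carbon to the cyano nitrogen, and O5-C9 joins the nitrone oxygen to the cyano carbon. C8-N2 drops to a single bond, and N7-C9 is drawn as a double bond on the right. The drawing of the product carries no formal charge on N2 or O5. C8 bears one hydrogen and is a stereocentre in the product, drawn with one defined configuration. N7 bears no substituent on the left. The two reaction energies told here are taken between the separate, relaxed molecules of the two sides, as the product side's energy less the reactant side's; a single level serves throughout, B3LYP-D3(BJ)/def2-SVP in the gas phase, for geometries and harmonic frequencies too; the class is one in which two molecules become one. In electronic energy the reaction energy is -27.0 kcal/mol, with zero-point energy -23.5 kcal/mol: this step's correction comes to +3.5 kcal/mol. Zero-point energy is what vibrations hold even at absolute zero; two molecules end as one, so free motion has turned into further vibrations, and the product side holds more zero-point energy. For the 22,029 computed steps of whatever class in which two molecules become one, the largest with 28 non-hydrogen atoms, the median of the corrections is +4.5 kcal/mol and four in five fall between +3.4 kcal/mol and +5.6 kcal/mol; for a similar step of a class not counted here: add 4.5 kcal/mol to its electronic reaction energy; margin 1.1 kcal/mol. That count is mostly of cycloadditions, though, and a whole class of any kind can lie outside its margin. In this class by itself 67 steps are counted: a median correction of +3.6 kcal/mol, with four in five from +3.3 kcal/mol to +3.8 kcal/mol; the step told here stands inside that range. The class's rule gives a further step's reaction energy with zero-point energy as its electronic reaction energy plus 3.6 kcal/mol, give or take 0.3 kcal/mol, that range's farthest reach from its median; both margins are on the correction between the two kinds of energy, neither on the level's own error. For this step the count of molecules alone leads to -22.5 kcal/mol, the calculation to -23.5 kcal/mol: a gap of 1.0 kcal/mol, inside the count's margin of 1.1 kcal/mol. The class's rule on this step: -27.0 kcal/mol plus 3.6 kcal/mol gives -23.4 kcal/mol, 0.1 kcal/mol from the computed -23.5 kcal/mol, inside the class's margin of 0.3 kcal/mol; the nearer estimate is the class's.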